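The bonds to be made in `COC(=O)[N:8]=[N+:4]=[N-:2].C[C:9]#[C:5]c1ncco1>>COC(=O)[n:8]1[n:4][n:2][c:5](-c2ncco2)[c:9]1C` are N8-C9 and N2-C5; the multiple bonds N8-N4, N4-N2 and C9-C5 are given up as drawn, while their atoms stay linked. As drawn, from left to right, this step is a 1,3-dipolar cycloaddition of an azide to an alkyne. The azide is methyl azidoformate, a chain of three nitrogens running N8, N4, N2. N8 is double-bonded to N4, and N4 is double-bonded to N2; N4 carries the formal positive charge and the terminal N2 carries the formal negative charge. N8 bears the methoxycarbonyl group, attached through its carbonyl carbon, which in turn carries the methoxy oxygen. N2 has no substituent. The alkyne has a substituent at each end: C9 and C5 share the triple bond, C9 bears a methyl group, and C5 bears an oxazole ring, attached at the ring carbon that stands between the ring oxygen and the ring nitrogen. The atoms that take up new bonds are the two ends of the azide chain and the two alkyne carbons. New in the product is a five-membered ring of three nitrogens and two carbons, drawn with no formal charges, in which the methoxycarbonyl-bearing N8 stands next to the methyl-bearing C9, and N2 stands next to the oxazole-bearing C5. On geometries from B3LYP-D3(BJ)/def2-SVP throughout: electronic energies in the gas phase, with barriers from the complex of the two partners. The barrier of this step: 30.2 kcal/mol at M06-2X/def2-TZVP; 27.7 kcal/mol at ωB97M-V/def2-TZVP; the move, -2.5 kcal/mol. In its class 93 steps are computed alike, median move -2.4 kcal/mol; eight of ten of those steps lie between -2.8 kcal/mol and -1.9 kcal/mol: this step lies inside that span. For a next step of this class computed alike: add the class's median to the barrier at M06-2X/def2-TZVP and allow for 0.5 kcal/mol: in eight of ten or more of these steps the sum lay that near the barrier at ωB97M-V/def2-TZVP. Before anything is added, this step's two barriers stand 2.5 kcal/mol apart; after the median is added the sum, 27.8 kcal/mol, stands 0.1 kcal/mol away, within the allowance. The 93 steps counted include this step.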